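Take the drawing and look at which groups sit on the reacting atoms: `O=[S@@:6]1[CH2:2][CH:5]=[CH:7][C@H:4](c2ccncc2)[O:9]1>>O=[S:6]=[O:9].c1cc(/[CH:4]=[CH:7]/[CH:5]=[CH2:2])ccn1`. The step drawn here, read from left to right, is a retro-hetero-Diels-Alder loss of sulfur dioxide from a sultine to a diene.

What do you see on the left? One molecule, the sultine `O=[S@@:6]1[CH2:2][CH:5]=[CH:7][C@H:4](c2ccncc2)[O:9]1`, with a ring of six atoms: S6, C2, C5, C7, C4 and O9. What sits at C4? A pyridyl group, joined through the ring carbon opposite its nitrogen, and one hydrogen. At the other end of the ring, C2 is a methylene group, and S6 carries an oxygen of its own beside O9. C4 and S6 are both stereocentres as drawn.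

And on the right? Two molecules: sulfur dioxide `O=[S:6]=[O:9]`, which holds S6 and O9, and the diene `[CH2:2]=[CH:5]/[CH:7]=[CH:4]/c1ccncc1`, a chain of C2, C5, C7 and C4 with the methylene end at C2 and the pyridyl group at C4. Which bonds are gone? C2-S6 breaks and C4-O9 breaks, and the ring is open. Which bonds are new? No two atoms that stand apart on the left are joined on the right; the new bonds are added double-bond partners. C2-C5 rises to a double bond, C7-C4 rises to a double bond, O9-S6 rises to a double bond, and C5-C7 drops to a single bond. Neither product has a stereocentre. The double bond C7-C4 is drawn trans, with the pyridyl group and C5 on opposite sides.

In this class one molecule becomes two; everything here is at B3LYP-D3(BJ)/def2-SVP in the gas phase, the geometries and harmonic frequencies too; both reaction energies are taken between the separate, relaxed molecules of the two sides, the reactant side's energy being taken off the product side's; 298.15 K, every species an ideal gas at 1 atm. For this step the calculation gives a reaction energy of 9.9 kcal/mol in electronic energy and of -6.7 kcal/mol in free energy: its correction is -16.6 kcal/mol. -14.5 kcal/mol is the entropy term by itself: splitting one molecule into two trades vibration for translation and rotation; beside the entropy term stands -2.1 kcal/mol of zero-point energy and thermal enthalpy. For the 8,144 computed steps of whatever class in which one molecule becomes two, the largest with 24 non-hydrogen atoms, the median correction is -15.1 kcal/mol, four in five from -17.1 kcal/mol to -13.3 kcal/mol; without a class to go by, the estimate is the electronic reaction energy less 15.1 kcal/mol, give or take 2.0 kcal/mol. That margin comes from the steps counted, most of which lose a small molecule, and does not hold for every class: many steps that split a molecule take off about 18 kcal/mol. Within the class, over 326 counted steps, the correction has its median at -16.3 kcal/mol; -17.0 kcal/mol to -15.7 kcal/mol holds four of five; this step lies inside that range. On a further step of the class the estimate of the reaction energy in free energy is its electronic reaction energy less 16.3 kcal/mol, give or take 0.7 kcal/mol, as far as that range reaches from the median; what the margin covers is the correction's spread, not the error of a reaction energy. Worked on this step, the rule by the count of molecules gives -5.2 kcal/mol; computed: -6.7 kcal/mol; 1.5 kcal/mol apart, inside the count's margin of 2.0 kcal/mol. Worked with the class's median, 9.9 kcal/mol less 16.3 kcal/mol comes to -6.4 kcal/mol, 0.3 kcal/mol from the computed -6.7 kcal/mol, inside the class's margin of 0.7 kcal/mol; here the class's rule comes nearer. A basis as small as def2-SVP describes oxidised sulfur poorly. For steps of this kind the more reliable ωB97M-V/def2-TZVP puts the electronic reaction energy about 6 kcal/mol lower than B3LYP-D3(BJ)/def2-SVP does, which would make it about +4 kcal/mol for this step.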